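How high is the barrier of this step, and how far does that number differ from one level of theory to another?

The bonds that have to be made and broken can be read from the reaction `C1CC([NH2+:8][BH3-:1])C1.C1CC1[CH:9]=[O:4]>>C1CC([NH:8][BH2:1])C1.C1CC1[CH2:9][OH:4]`: H8-O4 and H1-C9 form, while H8-N8 and B1-H1 break. Let us go through the drawing slowly. In `[BH3-:1][NH2+:8]C1CCC1`, N8 carries a four-membered carbon ring and the hydrogen H8, and it is bonded to B1, which holds H1 among its hydrogens. N8 bears a formal positive charge and B1 a formal negative one. In `[O:4]=[CH:9]C1CC1`, C9 carries a three-membered carbon ring and is double-bonded to O4. On the right of the arrow, the former H8 stands on O4 and the former H1 stands on C9, and C9-O4 drops to a single bond. Both carbon rings come through as drawn, and B1 and N8 stay joined in `BNC1CCC1`, beside the alcohol `OCC1CC1`.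

The step drawn here, read from left to right, is a transfer of two hydrogens from an amine borane to a carbonyl group.

A drawing tells us which atoms change partners, but it carries no height. For that we need a calculation. The saddle point and the minima on both sides were optimised at B3LYP-D3(BJ)/def2-SVP in the gas phase, and every other level below is a single point on those structures. So there are three things to ask. How high is the saddle point at the level of the geometry? What changes with the starting point? And what do the other levels give?

Unless something else is named, barriers are counted from the separated molecules and given in electronic energy, in the gas phase, at B3LYP-D3(BJ)/def2-SVP. Starting from the two separate molecules, the step has a barrier of 1.7 kcal/mol at B3LYP-D3(BJ)/def2-SVP in the gas phase, in electronic energy, above the separated molecules. The other starting point is the complex that the two molecules form on meeting. Here the step shows a barrier of 14.7 kcal/mol at B3LYP-D3(BJ)/def2-SVP in the gas phase, in electronic energy, above the complex of the two partners. Counted from the complex of the two partners the barrier in electronic energy at B3LYP-D3(BJ)/def2-SVP in the gas phase is 13.0 kcal/mol higher than counted from the separated molecules. The depth of the complex is no sharp number here: in a double-zeta basis close partners borrow each other's basis functions, and that lowers both the complex and the transition state by a few kcal/mol against the separated molecules.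

Now we return to the separated molecules and keep the structures as they are. What does each single point give for the barrier? The first yields a barrier of 5.7 kcal/mol at M06-2X/6-311+G(d,p)//B3LYP-D3(BJ)/def2-SVP in the gas phase, in electronic energy, above the separated molecules. The second yields a barrier of 3.3 kcal/mol at ωB97X-D/def2-SVP//B3LYP-D3(BJ)/def2-SVP in the gas phase, in electronic energy, above the separated molecules.

What about the two ends of the step, reactants against products? The level of the geometry gives a reaction energy of -17.9 kcal/mol at B3LYP-D3(BJ)/def2-SVP in the gas phase, in electronic energy, between the separate, relaxed molecules of the two sides. The first single point gives a reaction energy of -21.5 kcal/mol at M06-2X/6-311+G(d,p)//B3LYP-D3(BJ)/def2-SVP in the gas phase, in electronic energy, between the separate, relaxed molecules of the two sides. The second gives a reaction energy of -19.3 kcal/mol at ωB97X-D/def2-SVP//B3LYP-D3(BJ)/def2-SVP in the gas phase, in electronic energy, between the separate, relaxed molecules of the two sides.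

Finally, how large is the difference in the barrier from one level to the next? Taking the levels in the same order, with B3LYP-D3(BJ)/def2-SVP as the reference, M06-2X/6-311+G(d,p)//B3LYP-D3(BJ)/def2-SVP gives a barrier, counted from the separated molecules, that is 4.0 kcal/mol higher, in electronic energy in the gas phase. For the remaining level, with B3LYP-D3(BJ)/def2-SVP as the reference, ωB97X-D/def2-SVP//B3LYP-D3(BJ)/def2-SVP gives a barrier, counted from the separated molecules, that is 1.6 kcal/mol higher, in electronic energy in the gas phase.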